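`FC(F)(F)O[C:8](COC/[CH:9]=[CH:7]/[CH:6]=[CH2:5])=[CH2:1]`

Read as drawn, the reactant carries a trifluoromethoxy group on C8, a carbon doubly bonded to the methylene end C1. The other substituent on C8 is a methylene group that leads through the ether oxygen and a second methylene group to C9. C9 is doubly bonded to C7, C7 is singly bonded to C6, and C6 is doubly bonded to the methylene end C5. The reaction as drawn is `FC(F)(F)O[C:8](COC/[CH:9]=[CH:7]/[CH:6]=[CH2:5])=[CH2:1]>>FC(F)(F)O[C@:8]12COC[C@H:9]1[CH:7]=[CH:6][CH2:5][CH2:1]2`. The step drawn here, read from left to right, is an intramolecular Diels-Alder reaction. Two bonds form, C5-C1 and C9-C8. C1-C8 drops to a single bond, as do C5-C6 and C7-C9, while C6-C7 rises to a double bond. The product as drawn holds a five-membered ring that contains the ether oxygen, fused to a six-membered ring with one double bond.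

The forecaster reasoned that the trifluoromethyl group would pull electron density from the oxygen on C8. It expected little polar acceleration for that reason. The barrier should therefore sit in the range of a plain thermal cycloaddition, and the three-atom link should raise it a little. C8 would become a quaternary carbon, and the forecaster reasoned that approach to it should be harder. The forecaster expected C5-C1 to change before C9-C8 because the terminal carbons C5 and C1 should meet more readily. The forecaster judged that an exothermic pericyclic step should have a central transition state, and it pictured the whole process as one concerted stage.

For what follows, unless the sentence names something else, read every energy as electronic energy at B3LYP-D3(BJ)/def2-SVP in the gas phase and every barrier as measured from the minimum at the reactant end of the path. Throughout, charges are IAO charges and bond orders are Wiberg bond orders in the IAO basis. The atoms to watch are C5 and C1, and C9 and C8. 4% into the stretch of the path in which the bonds change, the electronic energy at B3LYP-D3(BJ)/def2-SVP in the gas phase stands at 8.0 kcal/mol above the minimum at the reactant end of the path; C5-C1 is 2.66 Å long (bond order 0.07), C9-C8 is 2.62 Å long (0.05).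

Where does the transition state lie? The transition state comes at 44% of the stretch of the path in which the bonds change. The calculation assigns the step a 21.5 kcal/mol barrier above the minimum at the reactant end of the path, in electronic energy at ωB97M-V/def2-TZVP//B3LYP-D3(BJ)/def2-SVP in the gas phase. Beside it stands a 16.6 kcal/mol barrier above the minimum at the reactant end of the path, in electronic energy at B3LYP-D3(BJ)/def2-SVP in the gas phase. The blind forecast of 27.0 kcal/mol for the barrier in electronic energy above the minimum at the reactant end of the path at B3LYP-D3(BJ)/def2-SVP in the gas phase came out 10.4 kcal/mol too high. As for the position of the saddle point, the blind forecast that the transition state would be central does not hold: early or late is judged here by the bond orders: on average the two forming bonds have come 34% of their way at the transition state (early under 40%, late over 60%), which makes it early; the place on the way, in per cent of the stretch, is a second measure.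

Do the two new bonds change together or one after the other? C5-C1 has made half of its change by 50% of the stretch of the path in which the bonds change, and C9-C8 has made half of its change by 57% of that stretch. The blind forecast that C5-C1 would change before C9-C8 along the path has these numbers leaning its way: they put C5-C1 ahead, though not by enough on every measure for a firm call. Concerning the overall course, the forecast that the path would run in one stage holds: the path runs in one stage.

Beyond the saddle point, C5-C1 and C9-C8 are again the bonds to read. 74% into the stretch of the path in which the bonds change, the electronic energy at B3LYP-D3(BJ)/def2-SVP in the gas phase stands at 1.3 kcal/mol below the minimum at the reactant end of the path; C5-C1 is 1.81 Å long (bond order 0.86), C9-C8 is 2.01 Å long (0.71). The path goes on beyond the point at 74% of that stretch: the energy there is still 41.3 kcal/mol above the minimum at the product end of the path. The step as a whole has a reaction energy that comes to -42.6 kcal/mol between the minima at the two ends of the path, in electronic energy at B3LYP-D3(BJ)/def2-SVP in the gas phase.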